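Student: How do I think through this step, `[C:4](CNc1nc(C)nc(n1)C(=O)OCC)#[CH:7].C1CCC([N:2]=[N+:3]=[N-:5])CC1>>[cH:7]1[n:2](C2CCCCC2)[n:3][n:5][c:4]1CNc1nc(nc(n1)C)C(=O)OCC`?

Tutor: What does it cost to bring both ends of the azide onto the two alkyne carbons? Let us read the structures patiently, and leave that cost for the end.

Read left to right, the step is a cycloaddition of an azide to a terminal alkyne that gives the 1,4-triazole.

Begin with the substrate. C7 is the terminal alkyne carbon and carries one hydrogen. C4 is the other alkyne carbon, and it carries a methylene group. A nitrogen links that group to a ring of six atoms, which also bears a methyl group and an ethyl ester group. Now the cyclohexyl azide. N2 bears the cyclohexyl ring, N3 is the central nitrogen with a formal plus charge, and N5 is the outer nitrogen with a formal minus charge.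

Next, the bonds. C7-N2 forms. C4-N5 forms as well. These new bonds close a ring of five atoms. The drawn structures show no bond that breaks. In the reactants, C7-C4 is a triple bond, while N2-N3 and N3-N5 are double bonds.

That leaves two open questions. How far apart are the reacting atoms at the saddle point? And how high is the step? Behind both geometries and energies stands OrbMol v2 (a neural network potential). The potential aims to copy ωB97M-V/def2-TZVPD. A small network trained on like steps at the potential's target DFT level corrected geometries and energies alike.

Take the distances. The transition state shows lengths of 2.13 Å for C7-N2 and 2.16 Å for C4-N5. For comparison, the calculation returns a C7-N2 length of 1.34 Å at the path's product end and C4-N5 measuring 1.36 Å at the product end.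

We can return to the cost.

For the height of this step, numbers mean gas-phase electronic energy, measured from the two partners' complex. The answer to your cost question is a 25.1 kcal/mol barrier. And where does the step finish? The calculation gives it a reaction energy of -72.7 kcal/mol, between the path's two minima. A single arrangement and conformer of the partners was followed, and a lower one is not ruled out.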